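`C[C:3]#[N+:4][S-:5].CC(C)(C)[C:6]#[CH:2]>>CC(C)(C)[c:6]1[c:3](C)[n:4][s:5][cH:2]1`

`Fc1ccccc1[C:3]#[N+:4][S-:5].CC(C)(C)[C:6]#[CH:2]>>CC(C)(C)[c:6]1[c:3](-c2ccccc2F)[n:4][s:5][cH:2]1`

One class holds both reactions shown: taken from left to right as drawn, either one is a 1,3-dipolar cycloaddition of a nitrile sulfide to an alkyne.

The methyl member and the 2-fluorophenyl member use the same alkyne on the left-hand side: a triple bond C6-C2, with a tert-butyl group on C6 and a hydrogen on C2. Its partner in each is a nitrile sulfide, an open chain of C3, N4 and S5, with a triple bond C3-N4, a positive charge drawn on N4 and a negative charge drawn on S5.

Each right-hand side is a single neutral molecule with a five-membered ring. The ring atoms, read in order, are S5, N4, C3, C6 and C2, with C2 bonded back to S5.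

The right-hand side has two bonds that the left-hand side lacks. C3-C6 is a new bond between the nitrile carbon and the alkyne carbon that bears the tert-butyl group. S5-C2 is a new bond between the sulfur and the alkyne carbon that bears the hydrogen. No bond between these atoms is gone: C3-N4 and C6-C2, triple bonds on the left, stand as ring bonds on the right. The two drawn charges are gone.

The one group that is changed stands on C3: a methyl group in the methyl member, a 2-fluorophenyl group in the 2-fluorophenyl member. On each side it sits directly on an atom whose bonds change: the nitrile carbon C3 on the left, the ring carbon C3 between N4 and C6 on the right. The fluorine stands on the phenyl carbon next to the one bonded to C3, off the atoms whose bonds change.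

The four reaction energies are computed at B3LYP-D3(BJ)/def2-SVP for the gas phase; either member's reaction energy is a difference between the separate, relaxed molecules of the two sides: right-hand side less left-hand side; which member has the lower, that is the more negative, reaction energy is said only for differences above 1.0 kcal/mol; the same structures, optimised at B3LYP-D3(BJ)/def2-SVP, are used for both kinds of energy, and the harmonic frequencies come from that level; free energy is meant at 298.15 K, with each molecule as an ideal gas at 1 atm; where two molecules become one, the free motion of two is traded for vibration in one, and the entropy so lost puts the reaction energy in free energy above the electronic one.

In electronic energy, -76.7 kcal/mol is computed as the reaction energy of the methyl member, -75.0 kcal/mol as that of the 2-fluorophenyl member: a difference of 1.7 kcal/mol, and the methyl member lies lower.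

In free energy the reaction energy of the methyl member is -59.4 kcal/mol and that of the 2-fluorophenyl member -57.3 kcal/mol: a difference of 2.1 kcal/mol, and the methyl member lies lower.

The difference, the 2-fluorophenyl member's reaction energy less the methyl member's, is itself a reaction energy: that of a formal exchange, the 2-fluorophenyl member's reaction run forwards and the methyl member's run backwards.

The methyl member's reaction energy shifts by +17.3 kcal/mol between electronic energy and free energy; the 2-fluorophenyl member's shifts by +17.7 kcal/mol; the difference reads +1.7 kcal/mol in electronic energy and +2.1 kcal/mol in free energy and so changes by 0.4 kcal/mol.

In this class, where 363 pairs of 281 reactions are counted, signs aside, the median is 16.9 kcal/mol for a reaction energy's shift and 0.3 kcal/mol for a difference's change, and 0.8 kcal/mol bounds the change in eight pairs out of ten; of 186 pairs with a lower member in electronic energy, that member is still the lower in free energy in 170, the other one in none, and the call is too close in 16; this pair was itself counted.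

Given a further pair from this class, estimate the difference in free energy by the one in electronic energy; eight times out of ten the two lie within 0.8 kcal/mol; of the 186 ranked pairs the ranking survives in 170; the 0.3 kcal/mol of a difference compares with 16.9 kcal/mol for a reaction energy on its own: at least double; agreement between the two settings is counted; the accuracy of the harmonic treatment is a separate matter.

In this pair the difference changes by 0.4 kcal/mol, within the rule's 0.8 kcal/mol; the ranking is the same both times: the methyl member lies lower in electronic energy and in free energy.

How often such an estimate holds was counted on some computed cases of the class; for further cases it may hold less often.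

With the geometries unchanged, a better level, ωB97M-V/def2-TZVP, gives electronic reaction energies of -81.8 kcal/mol for the methyl member and -82.9 kcal/mol for the 2-fluorophenyl member. By those values the 2-fluorophenyl member has the lower reaction energy, the reverse of the order found above. In free energy, by the same corrections as above, they become -64.5 kcal/mol for the methyl member and -65.2 kcal/mol for the 2-fluorophenyl member, so there the two reaction energies are too close to rank.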